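`O=[C:6]1[CH2:1][C@H:5](c2ccncc2)[O:9]1>>O=[C:6]=[O:9].c1cc([CH:5]=[CH2:1])ccn1`

`O=[C:6]1[CH2:1][C@H:5](c2c(F)c(F)c(F)c(F)c2F)[O:9]1>>O=[C:6]=[O:9].Fc1c(F)c(F)c([CH:5]=[CH2:1])c(F)c1F`

Taken from left to right as drawn, each of the two reactions is a loss of carbon dioxide from a beta-lactone ([2+2] cycloreversion to an alkene).

Both the 4-pyridyl member and the pentafluorophenyl member have the same four-membered ring on the left-hand side: C6, C1, C5 and O9 in sequence, with O9 bonded to C6 to close the ring. C6 carries a carbonyl oxygen outside the ring, C1 is a methylene carbon, and C5 carries one hydrogen and an aryl group. Each left-hand side is a single molecule. Each right-hand side consists of two molecules: carbon dioxide, which holds C6, O9 and the carbonyl oxygen, and an alkene, which holds C1 and C5. The same bonds change in both members. C1-C6 breaks and C5-O9 breaks, and the four-membered ring is gone. On the right-hand side, C1-C5 rises to a double bond and O9-C6 rises to a double bond, so C6 stands between two doubly bonded oxygens. The one group that is changed is the group on C5. In the 4-pyridyl member it is a six-membered ring with one nitrogen, attached through the ring carbon opposite that nitrogen. In the pentafluorophenyl member it is a benzene ring with a fluorine on each of the five remaining ring carbons. On the left-hand side this group sits directly on C5, an atom whose bonds change and which is bonded to O9 and C1. On the right-hand side it sits on C5 as well, one end of the double bond to C1.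

Two reaction energies within 1.0 kcal/mol of each other are too close to call; otherwise the more negative one is named as the lower; the reaction energies compared are electronic ones, for the gas phase; structures are not part of the comparison: reactants and products are those optimised at B3LYP-D3(BJ)/def2-SVP for both levels; either member's reaction energy is a difference between the separate, relaxed molecules of the two sides: right-hand side less left-hand side. The 4-pyridyl member has a reaction energy of -11.8 kcal/mol at B3LYP-D3(BJ)/def2-SVP, the pentafluorophenyl member one of -13.0 kcal/mol: a difference of 1.2 kcal/mol, and the pentafluorophenyl member lies lower. At ωB97M-V/def2-TZVP the reaction energy of the 4-pyridyl member is -10.2 kcal/mol and that of the pentafluorophenyl member -11.4 kcal/mol; the difference comes to 1.2 kcal/mol, and the lower value belongs to the pentafluorophenyl member. On paper, the pentafluorophenyl member's reaction forwards and the 4-pyridyl member's backwards add up to an exchange, whose energy is the pentafluorophenyl member's reaction energy less the 4-pyridyl member's. Putting ωB97M-V/def2-TZVP in place of B3LYP-D3(BJ)/def2-SVP shifts the 4-pyridyl member's reaction energy by +1.6 kcal/mol and the pentafluorophenyl member's by +1.6 kcal/mol; the difference is -1.2 kcal/mol both times: unchanged to the tenth. From 106 reactions of this class 196 pairs were formed and counted: this change of level shifts a reaction energy by 1.2 kcal/mol and the difference within a pair by 0.5 kcal/mol, median sizes; in eight pairs out of ten the difference changes by at most 0.9 kcal/mol; ranking is possible at B3LYP-D3(BJ)/def2-SVP for 140 pairs: at ωB97M-V/def2-TZVP the ranking comes out the same in 132, opposite in none, too close to call in 8; this pair is one of the pairs counted for the class. If a pair is a new one of this class, estimate the difference at ωB97M-V/def2-TZVP by the one at B3LYP-D3(BJ)/def2-SVP; eight times out of ten the two lie within 0.9 kcal/mol; the lower member stays the lower in 132 of 140 pairs that can be ranked; one reaction energy alone shifts by 1.2 kcal/mol in the median, at least double the 0.5 kcal/mol of a difference; the counts compare one setting with the other and give no verdict on either level. In this pair the difference is the same to the tenth at both settings, within the rule's 0.9 kcal/mol; and the pentafluorophenyl member keeps the lower reaction energy from B3LYP-D3(BJ)/def2-SVP to ωB97M-V/def2-TZVP.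

How often such an estimate holds was counted on some computed cases of the class; for further cases it may hold less often.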